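Look at the reaction as drawn and read the groups off the reacting atoms: `COc1ccc([C:9]2=[CH:6][O:3][C@@H:8]2C)cc1>>COc1ccc(/[C:9]([CH:6]=[O:3])=[CH:8]/C)cc1`. What sits on C9? A phenyl ring, and that ring carries a methoxy group at the position opposite C9. C9 has no hydrogen, and its remaining bonds go to C6 and C8. What sits on C8? A methyl group and one hydrogen, and C8 is drawn as a stereocentre with its configuration specified. C6 bears one hydrogen, and beyond that it has its bonds to C9 and O3. O3 bears no group at all, being linked to C6 and C8 alone. On the reacting atoms you therefore count one aryl group, one methyl group and two hydrogens. The labels stop at C9, so the methoxy group stands outside the reacting atoms.

As drawn, from left to right, this step is a four-electron ring opening of a 2H-oxete.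

What does the reactant look like as a molecule? Besides the aryl ring, it has a ring of four members: three carbons and one oxygen, with one carbon-carbon double bond. Walk round that ring and you go from C9 to C6 by the double bond, from C6 to O3, from O3 to C8, and from C8 back to C9.

What has to change to reach the product? O3-C8 breaks. No new pair of atoms becomes bonded, and the other three changes are changes of bond order between atoms that are already linked. O3-C6 rises to a double bond, which makes C6 the carbon of an aldehyde group. C9-C8 rises to a double bond. C6-C9 drops to a single bond. C9 keeps a double bond, then, but its partner is now C8 and no longer C6.

And the product? It is an open-chain unsaturated aldehyde, with the aryl ring as its one remaining ring. C9 carries the aryl ring, the aldehyde carbon C6 and the double bond to C8. The stereocentre at C8 is gone. The methyl group and the hydrogen stay on C8, the other hydrogen stays on C6, and the aryl ring stays on C9.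

How far a bond has come means the share that it has made of its change in Wiberg bond order between the path's two ends; energies are electronic, at B3LYP-D3(BJ)/def2-SVP, in the gas phase, counted from the minimum at the reactant end of the path. This step's barrier is 28.3 kcal/mol and its reaction energy -21.7 kcal/mol. The saddle point in numbers: O3-C8 2.04 Å (bond order 0.47). 51%: so far the breaking bond has come at the saddle point; over 209 steps of the class, computed alike, the median is 48%, and the middle eight tenths run from 45% to 57%: this step lies inside that span. Cut in two at their median reaction energy, -27.6 kcal/mol, these steps part so: the more downhill half has its saddle points at a median of 48%, the other half at 50%: in this class the two halves do not part clearly; this step is of the less downhill half. Three classes computed alike, in the order of their median reaction energies, each with that median and with the median of how far the bonds have come at its saddle points: a Curtius rearrangement, 165 steps: -47.7 kcal/mol, 35%; this step's class, 209 steps: -27.6 kcal/mol, 48%; a loss of dinitrogen from a 2,5-disubstituted tetrazole to a nitrile imine, 74 steps: +20.4 kcal/mol, 68%. At the more reliable ωB97M-V/def2-TZVP the median reaction energy for the Curtius rearrangement would be about -56 kcal/mol in place of -47.7 kcal/mol.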